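`[H]/[N:4]=[C:5](/O)C[C:6](=O)[NH2:12]` is the starting structure of the first reaction, and `C[C:7](NCC[CH3:9])=[O:3]` is the starting structure of the second reaction.

Take the first reaction's starting structure end to end. A single methylene group sits in the middle, with a functional carbon on each side of it. At one end stands C6, an ordinary primary amide carbon: it holds a carbonyl oxygen and the amino group N12. At the other end stands C5, which holds a hydroxyl group and is double-bonded to N4, and N4 carries a hydrogen of its own. Any synthetic chemist reads that end as the imidic acid form of an amide. The hydrogens sit on N4, on the hydroxyl oxygen, on the methylene carbon and on N12.

The second reaction's starting structure is a plain secondary amide. C7 is the carbonyl carbon and O3 is its oxygen, and a methyl group on C7 makes that end an acetyl group. The amide nitrogen carries a hydrogen and a propyl chain. C9 is the methyl carbon at the end of that chain, and H9 is one of the hydrogens on it. The other hydrogens sit on the acetyl methyl, on the amide nitrogen and along the chain.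

The first reaction ends at `O=[C:6]1C[C@:5](O)([NH2:12])[NH:4]1`. Walk round the ring: C6, the methylene carbon, C5, N4 and back to C6, so the product is a four-membered lactam, and C6 is still a carbonyl carbon. C5-N12 forms and C6-N4 forms, while C6-N12 breaks, and C5-N4 drops to a single bond. In plain terms, N12 leaves the carbonyl carbon C6 and lands on C5, and N4 stays on C5 and picks up C6 as a new neighbour. C5 now holds four different groups: the hydroxyl group, the amino group N12, the ring nitrogen N4 and the ring methylene. Every hydrogen stays on the atom that held it at the start. The reacting atoms C5, N12, C6 and N4 form a ring of four atoms at the transition state.

The second reaction ends at `C[C@:7]1([OH:3])NCC[CH2:9]1`. Walk round this ring: C7, the amide nitrogen, the two methylene carbons of the chain, C9 and back to C7, so the product is a five-membered ring with a nitrogen in it. C9-C7 forms and O3-H9 forms, while C9-H9 breaks, and C7-O3 drops to a single bond. H9 leaves C9 and lands on O3, so the carbonyl oxygen ends as a hydroxyl group and the methyl end of the chain ends as a ring methylene. C7 now holds the methyl group, the hydroxyl group, the ring nitrogen and C9. The reacting atoms C9, C7, O3 and H9 form a ring of four atoms at the transition state.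

Now lay the two drawings next to each other. Each goes from an open chain to a ring, and in each, two bonds form, one breaks and one double bond drops to a single bond. Each ends with a ring carbon holding a hydroxyl group and a nitrogen, and each product drawing marks that carbon as a stereocentre. The rings differ in size, four atoms against five. The ring closes through a carbon-nitrogen bond in the first reaction and through a carbon-carbon bond in the second. The first product keeps a carbonyl group and has two nitrogens, and the second product has no carbonyl group left and one nitrogen.

Side by side on the page, in the second reaction a hydrogen is among the atoms whose bonds form or break, in the first reaction none is; both start from one molecule and end as one; the two are paired because their electronic barriers lie within 5.0 kcal/mol, their heavy atoms within three, they share no molecule and are not of one class.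

How high does the calculation put the pass between open chain and ring in each reaction?

All barriers here stand at ωB97M-V/def2-TZVP on geometries from B3LYP-D3(BJ)/def2-SVP in the gas phase; each barrier is counted from the minimum at the reactant end of the path. A frequency calculation at B3LYP-D3(BJ)/def2-SVP gives the zero-point and thermal terms; the temperature is 298.15 K.

The barrier of the first reaction, kind by kind, in kcal/mol: 81.1 (electronic energy), 79.6 (with zero-point energy), 78.8 (enthalpy), 81.2 (free energy, harmonic, 1 atm), 80.7 (free energy, low modes after Grimme, 1 M).

The second reaction's barrier in kcal/mol: electronic energy 83.0; with zero-point energy 79.4; enthalpy 78.7; free energy (harmonic, 1 atm) 81.9; free energy (low modes after Grimme, 1 M) 80.8.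

From 1 atm to 1 M neither free-energy barrier moves: in each reaction one species becomes one saddle point. Apart from the standard state, the last step moves the first reaction's barrier by about -0.5 and the second's by about -1.2 kcal/mol: the low modes' treatment after Grimme.

In electronic energy the second reaction's barrier is the higher by 1.9 kcal/mol; in free energy (low modes after Grimme, 1 M) the two lie within 1.0 kcal/mol of each other: the gap has closed to within that mark.

Step by step, the first reaction's barrier less the second's changes by +2.1 with zero-point energy, by -0.1 on the way to enthalpy, by -0.8 on the way to free energy and by +0.6 kcal/mol in the last step: together +1.8 kcal/mol, from -1.9 kcal/mol in electronic energy to -0.1 kcal/mol in free energy (low modes after Grimme, 1 M); a plus raises the first reaction's barrier against the second's.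

Of the four steps zero-point energy moves the gap most; in 74 of every 100 pairs of this kind (a hydrogen at the changing bonds in one reaction alone; both from one molecule to one) chosen as this one is, computed alike, in which one step leads at all, the same step leads; the parts of zero-point energy and of the step to free energy have opposite signs.

Zero-point energy shifts the second reaction's barrier by -3.6 and the first reaction's by -1.5 kcal/mol; the lower of the two steps is the second reaction's.

C9-H9 sits on the methyl end of the propyl chain in the second reaction, at the opposite end of that chain from the amide nitrogen.

The drawings show six bonds to hydrogen at the start of the first reaction and eleven at the start of the second.

Above 2,500 cm-1 the first reaction has six modes in the reactant and six at the saddle point, the second eleven and ten; in both the first count equals the number of bonds to hydrogen atoms; the second reaction has one such mode fewer at its saddle point and one bond to hydrogen that breaks, C9-H9; the first reaction has none fewer and none that breaks.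

The first reaction's zero-point step has -0.6 from the modes above 2,500 cm-1 and -0.9 kcal/mol from all other modes together, the second's -4.6 and +1.0 kcal/mol: the part of the modes above 2,500 cm-1 is the lower in the second reaction.

As in 79 of 100 pairs of this kind, the reaction with a hydrogen among the atoms whose bonds form or break has the lower zero-point step; this share is counted over all pairs of the kind, and asks only which zero-point step is the lower.

Stretches of bonds to hydrogen make up the modes above 2,500 cm-1; the second reaction's saddle point has one such stretch fewer than the reactant, that of the bond to hydrogen that breaks, and that stretch's zero-point energy comes off the barrier; the modes above 2,500 cm-1 put 4.0 kcal/mol between the two zero-point steps, and all other modes together close 1.9 kcal/mol of that gap again.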